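The forecaster could see the drawing of the reaction and the bonds that change: `C[c:6]1[n:7][cH:5][cH:3][n:10][n:8]1.C[C:4](C)=[CH2:9]>>C[C@:6]12[N:7]=[CH:5][C@H:3]([N:10]=[N:8]1)[C:4](C)(C)[CH2:9]2`. It could see no number of the calculation: no energy, no length, no charge. As drawn, from left to right, this step is a Diels-Alder reaction of an azine with an alkene. Partner A is `C[c:6]1[n:7][cH:5][cH:3][n:10][n:8]1`, which bears C3, C5, C6, N7, N8 and N10, and partner B is `[CH2:9]=[C:4](C)C`, which bears C4 and C9.

Partner A is a six-membered ring with three nitrogens. C6 carries a methyl group and sits between N7 and N8, while C3 carries a hydrogen and sits between C5 and N10. C5 carries a hydrogen too. Partner B has two methyl groups on C4 and a methylene end at C9. Two bonds form in the same step, C6-C9 and C3-C4. C9-C4 drops to a single bond, N8-N10 rises to a double bond, and N7-C5 rises to a double bond. In the drawn product C3 and C6 are joined by three bridges of two atoms each: N7 and C5, N8 and N10, C9 and C4.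

The forecaster reasoned that the two methyl groups on C4 pushed electron density toward C9. To the forecaster C9 was the nucleophilic end and C6 the most electron-poor ring carbon. The forecaster expected C9 to reach for C6. It reasoned that C6-C9 should be well advanced and that C3-C4 should lag and stay long. It guessed a length for each of the two, with C3-C4 considerably the longer. The forecaster reasoned that neither partner carried a strong activating group. It thought that the polarity match would only partly repay the cost to the ring. The forecaster then guessed a figure for the barrier above the complex of the two partners. It pictured one bond well formed and the other barely started, and it judged the transition state central overall.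

Now to the calculation. The path has a single stage. Start with the bond between the methyl-bearing ring carbon and the methylene end. The optimised structure has C6-C9 measuring 2.07 Å at the transition state. The forecast of 2.05 Å for C6-C9 was 0.02 Å too short, which counts as a hit. Then comes the bond to the carbon with two methyl groups, with C3-C4 measuring 2.20 Å. The forecast of 2.65 Å for C3-C4 was 0.45 Å too long. For scale, the calculation reaches C6-C9 measuring 1.56 Å at the product end of the path and C3-C4 measuring 1.58 Å.

The bond orders are of Wiberg's kind, in the IAO basis and the charges are IAO charges, at B3LYP-D3(BJ)/def2-SVP. For the two new bonds the calculation gives C6-C9 with a bond order of 0.44 at the transition state and C3-C4 with a bond order of 0.36. Next come the ring and the old double bond of partner B. The same structure holds N8-N10 with a bond order of 1.64 and N7-C5 with a bond order of 1.63, along with C9-C4 with a bond order of 1.42. C6-C9 stands at 46% of its change in bond order, and C3-C4 stands at 39% of its change in bond order. On average the two forming bonds stand at 43% of their change in bond order. The blind forecast that the transition state would be central holds: the transition state is central.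

What about the orbitals of the two free partners? The gap from the HOMO of partner B to the LUMO of partner A at B3LYP-D3(BJ)/def2-SVP, 4.6 eV, is smaller than the gap from the HOMO of partner A to the LUMO of partner B at B3LYP-D3(BJ)/def2-SVP, 6.9 eV. And the charge between them? Partner B has given up 0.12 e of charge at the transition state, and partner A has taken up 0.12 e of charge at the transition state.

Now the energy. Energies are given in electronic energy at PBE0-D3(BJ)/def2-SVP//B3LYP-D3(BJ)/def2-SVP in the gas phase, unless something else is named, and a barrier is counted from the complex of the two partners. Getting each partner into shape is the cost to look at here. Partner A asks for 25.2 kcal/mol of electronic energy to distort partner A into its transition-state shape at B3LYP-D3(BJ)/def2-SVP in the gas phase. Partner B asks for 14.5 kcal/mol of electronic energy to distort partner B into its transition-state shape at B3LYP-D3(BJ)/def2-SVP in the gas phase. Against these stands an electronic interaction energy of -22.0 kcal/mol between the two distorted partners at the transition state at B3LYP-D3(BJ)/def2-SVP in the gas phase. Across the full path, the calculation arrives at a reaction energy of -15.0 kcal/mol in electronic energy between the minima at the two ends of the path at PBE0-D3(BJ)/def2-SVP//B3LYP-D3(BJ)/def2-SVP in the gas phase. That leaves the climb itself. On the geometries optimised at B3LYP-D3(BJ)/def2-SVP, the saddle point's and those of the minima on both sides, the barrier in electronic energy above the complex of the two partners in the gas phase comes to 24.7 kcal/mol at B3LYP-D3(BJ)/def2-SVP, 28.2 kcal/mol at B3LYP/6-31G(d), 23.3 kcal/mol at M06-2X/6-31G(d), 22.0 kcal/mol at PBE0-D3(BJ)/def2-TZVP and 20.6 kcal/mol at PBE0-D3(BJ)/def2-SVP. The blind forecast of 27.0 kcal/mol for the barrier in electronic energy above the complex of the two partners at PBE0-D3(BJ)/def2-SVP//B3LYP-D3(BJ)/def2-SVP in the gas phase was 6.4 kcal/mol too high.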